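The question: in the step `C[SiH:1](C)[O:7]/[C:2](C(F)(F)F)=[CH:4]\[C:3](c1ccoc1)=[O:5]>>C[SiH:1](C)[O:5]/[C:3](c1ccoc1)=[CH:4]\[C:2](C(F)(F)F)=[O:7]`, which bonds change, and what barrier does the calculation give for it?

The bond to be made is O5-Si1 and the bond to be broken is O7-Si1. The step drawn here, read from left to right, is a 1,5-shift of a silyl group between the two oxygens of a silyl enol ether of a 1,3-dicarbonyl compound.

The reactant is one molecule, and the atoms O7, C2, C4, C3 and O5 run in that order along an open chain. Si1 bears two methyl groups and one hydrogen, and its fourth bond runs to O7. O7 stands on C2, which also bears a trifluoromethyl group and is drawn with a double bond to C4. C4 carries one hydrogen and a single bond to C3. C3 is a carbonyl carbon: it holds O5 by a double bond and bears a furan ring, a five-membered ring with one oxygen, joined through a ring carbon that is not bonded to that oxygen. The C2-C4 double bond is drawn with O7 and C3 on the same side.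

Four further bonds change along with the silicon's two: C3-C4 rises to a double bond, C2-O7 rises to a double bond, O5-C3 drops to a single bond, and C4-C2 drops to a single bond. The product has Si1 on O5, still with its two methyl groups and its hydrogen. Its new double bond C3-C4 is drawn with O5 and C2 on the same side, and C2, bearing the trifluoromethyl group, is now a carbonyl carbon.

Both barriers are electronic energies in the gas phase, counted from the reactant at its lowest located minimum, on geometries from B3LYP-D3(BJ)/def2-SVP. At B3LYP-D3(BJ)/def2-SVP this step's barrier is 8.4 kcal/mol, at B3LYP-D3(BJ)/def2-TZVP 9.1 kcal/mol: a move by +0.7 kcal/mol. In its class, 49 steps computed alike, the same change comes to +0.8 kcal/mol in the median and to between +0.2 kcal/mol and +1.5 kcal/mol in eight of ten: this step lies inside that span. For a next step of this class computed alike: add the class's median to the barrier at B3LYP-D3(BJ)/def2-SVP and allow for 0.7 kcal/mol: so near the sum came to the barrier at B3LYP-D3(BJ)/def2-TZVP in eight of ten or more of these steps. Held against this step: the sum, 9.2 kcal/mol, lies 0.1 kcal/mol from the barrier at B3LYP-D3(BJ)/def2-TZVP, 9.1 kcal/mol: inside the allowance.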